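A: Take the step as drawn: `N#C[C:6]([C:8]1=[C:7]([CH3:2])CCC1)=[O:9]>>N#C/[C:6](=[C:8]1\CCC[C:7]1=[CH2:2])[OH:9]`. C6 carries the cyano group and the carbonyl oxygen O9, and it is bonded to C8. C8 is double-bonded to C7, and C7 bears the methyl carbon C2. The ring in the reactant has five members.

B: Which bonds must change?

A: The H2-C2 bond breaks and the H2-O9 bond forms. In the drawing, C2-C7 rises to a double bond and C7-C8 drops to a single bond. C8-C6 rises to a double bond and C6-O9 drops to a single bond. The step drawn here, read from left to right, is a [1,5] sigmatropic shift of hydrogen from a methyl group, cis to the carbonyl group, to the oxygen of an enone or enal, giving a dienol.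

B: What barrier would one expect from the structures alone?

A: The forecaster reasoned that the hydrogen must bridge carbon and oxygen while the double bonds shift. It mistakenly thought the methyl carbon-hydrogen bond unactivated, though that bond is allylic. The cyano group should help a little by making the oxygen a slightly better acceptor. The forecaster concluded that these costs should outweigh that help.

B: And the balance of the step?

A: An enol in place of a ketone should cost energy. A less substituted exocyclic methylene in place of a tetrasubstituted ring alkene should cost energy too. Conjugation of the enol double bond with the cyano group and the new alkene should pay back part of that. The forecaster concluded that the step should run uphill.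

B: So how high is the saddle point?

A: Unless the sentence names something else, read every energy as electronic energy at ωB97M-V/def2-TZVP on geometries from B3LYP-D3(BJ)/def2-SVP in the gas phase and every barrier as measured from the reactant at its lowest located minimum. The calculation finds a barrier of 30.9 kcal/mol in electronic energy above the reactant at its lowest located minimum at ωB97M-V/def2-TZVP//B3LYP-D3(BJ)/def2-SVP in the gas phase. The blind forecast of 33.0 kcal/mol for the barrier in electronic energy above the reactant at its lowest located minimum at ωB97M-V/def2-TZVP//B3LYP-D3(BJ)/def2-SVP in the gas phase came out 2.1 kcal/mol too high.

B: That is bare electronic energy. What comes next?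

A: Zero-point energy is the vibrational energy a molecule keeps even at absolute zero. With that term comes a barrier of 28.4 kcal/mol in electronic energy with zero-point energy above the reactant at its lowest located minimum at ωB97M-V/def2-TZVP//B3LYP-D3(BJ)/def2-SVP in the gas phase. The next kind of energy brings a barrier of 27.6 kcal/mol in enthalpy above the reactant at its lowest located minimum at ωB97M-V/def2-TZVP//B3LYP-D3(BJ)/def2-SVP in the gas phase.

B: And free energy?

A: The harmonic treatment yields a barrier of 29.7 kcal/mol in free energy (harmonic, 1 atm) above the reactant at its lowest located minimum at ωB97M-V/def2-TZVP//B3LYP-D3(BJ)/def2-SVP in the gas phase, and the other standard state yields a barrier of 29.7 kcal/mol in free energy (harmonic, 1 M) above the reactant at its lowest located minimum at ωB97M-V/def2-TZVP//B3LYP-D3(BJ)/def2-SVP in the gas phase.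

B: What about the low modes?

A: Their treatment yields a barrier of 29.3 kcal/mol in free energy (low modes after Grimme, 1 atm) above the reactant at its lowest located minimum at ωB97M-V/def2-TZVP//B3LYP-D3(BJ)/def2-SVP in the gas phase, and the other standard state yields a barrier of 29.3 kcal/mol in free energy (low modes after Grimme, 1 M) above the reactant at its lowest located minimum at ωB97M-V/def2-TZVP//B3LYP-D3(BJ)/def2-SVP in the gas phase.

B: Now keep the geometries and change the method.

A: One set of structures, the saddle point and the minima on both sides as optimised at B3LYP-D3(BJ)/def2-SVP, gives a barrier in electronic energy above the reactant at its lowest located minimum in the gas phase of 28.1 kcal/mol at B3LYP-D3(BJ)/def2-SVP, 32.2 kcal/mol at B3LYP/6-31G(d), 33.1 kcal/mol at M06-2X/6-31G(d), 30.7 kcal/mol at ωB97X-D/def2-SVP and 30.9 kcal/mol at ωB97M-V/def2-TZVP. Taking the geometry's own level as the reference, going from B3LYP-D3(BJ)/def2-SVP to B3LYP/6-31G(d)//B3LYP-D3(BJ)/def2-SVP, in electronic energy in the gas phase, raises the barrier, counted from the reactant at its lowest located minimum, by 4.1 kcal/mol. Next, going from B3LYP-D3(BJ)/def2-SVP to M06-2X/6-31G(d)//B3LYP-D3(BJ)/def2-SVP, in electronic energy in the gas phase, raises the barrier, counted from the reactant at its lowest located minimum, by 5.0 kcal/mol. Finally, going from B3LYP-D3(BJ)/def2-SVP to ωB97X-D/def2-SVP//B3LYP-D3(BJ)/def2-SVP, in electronic energy in the gas phase, raises the barrier, counted from the reactant at its lowest located minimum, by 2.6 kcal/mol.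

B: And a continuum around the molecule?

A: For the first solvent, going from the gas phase to a conductor-like polarizable continuum model of acetonitrile at B3LYP-D3(BJ)/def2-SVP, in electronic energy, moves the barrier, counted from the reactant at its lowest located minimum, by 0.3 kcal/mol: the two values count as about the same, and going from the gas phase to the SMD (solvation model based on density) continuum model of acetonitrile at B3LYP-D3(BJ)/def2-SVP, in electronic energy, moves the barrier, counted from the reactant at its lowest located minimum, by 0.4 kcal/mol: the two values count as about the same. For the second, going from the gas phase to a conductor-like polarizable continuum model of toluene at B3LYP-D3(BJ)/def2-SVP, in electronic energy, moves the barrier, counted from the reactant at its lowest located minimum, by 0.2 kcal/mol: the two values count as about the same, and going from the gas phase to the SMD (solvation model based on density) continuum model of toluene at B3LYP-D3(BJ)/def2-SVP, in electronic energy, moves the barrier, counted from the reactant at its lowest located minimum, by 0.3 kcal/mol: the two values count as about the same.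

B: Where does the step lead?

A: The path has a 10.0 kcal/mol reaction energy in electronic energy between the minima at the two ends of the path at ωB97M-V/def2-TZVP//B3LYP-D3(BJ)/def2-SVP in the gas phase. The geometry's own level has a 10.4 kcal/mol reaction energy in electronic energy between the minima at the two ends of the path at B3LYP-D3(BJ)/def2-SVP in the gas phase. The two separate species have a 9.3 kcal/mol reaction energy in electronic energy between the reactant and the product, each at its lowest located minimum at ωB97M-V/def2-TZVP//B3LYP-D3(BJ)/def2-SVP in the gas phase. The blind forecast of 10.0 kcal/mol for the reaction energy in electronic energy between the reactant and the product, each at its lowest located minimum at ωB97M-V/def2-TZVP//B3LYP-D3(BJ)/def2-SVP in the gas phase came out 0.7 kcal/mol too high, which counts as a hit.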